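`CCOc1cc[c:4]([O:8]/[C:2](C(F)(F)F)=[N:1]/C)cc1>>CCOc1cc[c:4]([N:1](C)[C:2](C(F)(F)F)=[O:8])cc1`

`C/[N:1]=[C:2](\C(F)(F)F)[O:8][c:4]1ccc(C=O)cc1>>C[N:1]([C:2](C(F)(F)F)=[O:8])[c:4]1ccc(C=O)cc1`

Read from left to right, both reactions drawn here are of one class: each is a Chapman rearrangement.

Both reactions share one core: a benzene ring carries O8 on its ring carbon C4, O8 is joined to C2, and C2 bears a trifluoromethyl group and a double bond to N1, which carries a methyl group. The reactant of the ethoxy member and that of the formyl member are both aryl imidates of this kind. In both members the aryl group migrates from O8 to N1: C4-N1 forms and C4-O8 breaks. In the same step O8-C2 rises to a double bond and C2-N1 drops to a single bond. The two reactions differ in one group, which sits on the ring carbon para to C4. The ethoxy member carries an ethoxy group there, attached through its oxygen; the formyl member carries a formyl group, attached through its carbon. Two ring carbons lie between that position and C4 on either side, and the changed group stands on neither a reacting atom nor a ring atom next to one. The products are tertiary amides: N1 bears the methyl group, the trifluoroacetyl group with its C2-O8 double bond, and the ring through C4, and that ring still carries the ethoxy group in the ethoxy member and the formyl group in the formyl member.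

For either member a barrier is the height above the reactant at its lowest located minimum; every barrier below is computed at B3LYP-D3(BJ)/def2-SVP in the gas phase; both kinds of energy rest on the geometries computed at B3LYP-D3(BJ)/def2-SVP, and the harmonic frequencies are computed there too; which barrier is the lower is said only for gaps over 1.0 kcal/mol; zero-point-corrected means that the zero-point energy of the harmonic vibrations is added to the electronic energy. In electronic energy the barrier is 45.8 kcal/mol for the ethoxy member and 41.2 kcal/mol for the formyl member: the formyl member has the lower barrier, by 4.6 kcal/mol. The barriers in the zero-point-corrected energy are 44.0 kcal/mol for the ethoxy member and 39.5 kcal/mol for the formyl member; the gap is 4.5 kcal/mol, and the lower barrier is the formyl member's. From electronic energy to the zero-point-corrected energy the ethoxy member's barrier moves by -1.8 kcal/mol and the formyl member's by -1.7 kcal/mol; the gap, the formyl member's barrier less the ethoxy member's, goes from -4.6 kcal/mol to -4.5 kcal/mol: a move of 0.1 kcal/mol. Taking the counted pairs of the class together, 178 pairs of 132 reactions, the sizes of the moves have these medians: 1.6 kcal/mol for a barrier, 0.2 kcal/mol for a gap; for eight of ten gaps the move is 0.3 kcal/mol or less; among the 99 pairs with a called gap in electronic energy the order is the same in the zero-point-corrected energy for 86, the other way round for none and too close to call for 13; this pair is one of those counted. As for a further pair of this class, the gap in electronic energy stands for the gap in the zero-point-corrected energy, give or take 0.3 kcal/mol in eight cases of ten; a barrier by itself moves by 1.6 kcal/mol in the median, at least twice as far as a gap (0.2 kcal/mol); the 0.3 kcal/mol comes from the spread of the gaps' moves and says nothing of the error of the harmonic treatment. The gap of this pair moves by 0.1 kcal/mol, which lies within the 0.3 kcal/mol that covers eight cases of ten; and the order stands: the lower barrier is the formyl member's in electronic energy and in the zero-point-corrected energy.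

How often such an estimate holds was counted on some computed cases of the class; for further cases it may hold less often.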